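I start with the drawing. `c1cc(/[N:3]=[CH:7]/[C:9]2=[C:6]([CH3:4])CCCC2)co1>>c1cc([NH:3]/[CH:7]=[C:9]2/CCCC[C:6]2=[CH2:4])co1`

N3 carries a furan ring. N3 is drawn double to C7. C7 bears one hydrogen and joins C9. C6-C9 is drawn double as well. The ring that holds this second double bond has six carbons. C6 carries a methyl group. Its carbon is C4, and H4 is one of its hydrogens.

Now I compare the two sides. H4 sits on C4 at the left and on N3 at the right. So H4-C4 breaks and H4-N3 forms. C4-C6 rises to a double bond. C9-C7 rises to a double bond. C6-C9 drops to a single bond. C7-N3 drops to a single bond. The furan ring is drawn alike on both sides.

As drawn, from left to right, this step is a [1,5] sigmatropic shift of hydrogen from a methyl group, cis to the imine carbon and facing the lone pair of nitrogen, to the nitrogen of a 1-azadiene, giving a dienamine.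

I have one saddle point to deal with. It and the minima on both sides were optimised at B3LYP-D3(BJ)/def2-SVP. Every other level is a single point on those geometries. How high is the barrier? How far does that number differ from level to level? And where does the reaction energy stand?

Now I need energies. The setting, unless another is named: electronic energy, B3LYP-D3(BJ)/def2-SVP, the gas phase, with a barrier measured from the reactant at its lowest located minimum.

I begin with the level of the geometries, where the calculation finds a barrier of 27.7 kcal/mol in electronic energy above the reactant at its lowest located minimum at B3LYP-D3(BJ)/def2-SVP in the gas phase. Same functional, other basis set: on those geometries I get a barrier of 31.6 kcal/mol in electronic energy above the reactant at its lowest located minimum at B3LYP-D3(BJ)/6-31G(d)//B3LYP-D3(BJ)/def2-SVP in the gas phase. Then I change both functional and basis set, and on the same geometries I arrive at a barrier of 27.2 kcal/mol in electronic energy above the reactant at its lowest located minimum at PBE0-D3(BJ)/def2-TZVP//B3LYP-D3(BJ)/def2-SVP in the gas phase.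

I turn to the two ends of the step. The level of the geometries has a reaction energy that comes to 4.2 kcal/mol in electronic energy between the reactant and the product, each at its lowest located minimum at B3LYP-D3(BJ)/def2-SVP in the gas phase. The other basis set brings a reaction energy that comes to 8.6 kcal/mol in electronic energy between the reactant and the product, each at its lowest located minimum at B3LYP-D3(BJ)/6-31G(d)//B3LYP-D3(BJ)/def2-SVP in the gas phase. The other functional brings a reaction energy that comes to 4.1 kcal/mol in electronic energy between the reactant and the product, each at its lowest located minimum at PBE0-D3(BJ)/def2-TZVP//B3LYP-D3(BJ)/def2-SVP in the gas phase.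

Now I set each of the other levels beside the level of the geometries, in the same order. Going from B3LYP-D3(BJ)/def2-SVP to B3LYP-D3(BJ)/6-31G(d)//B3LYP-D3(BJ)/def2-SVP, in electronic energy in the gas phase, raises the barrier, counted from the reactant at its lowest located minimum, by 3.9 kcal/mol. I note that and take the remaining pair. Going from B3LYP-D3(BJ)/def2-SVP to PBE0-D3(BJ)/def2-TZVP//B3LYP-D3(BJ)/def2-SVP, in electronic energy in the gas phase, moves the barrier, counted from the reactant at its lowest located minimum, by 0.5 kcal/mol: the two values count as about the same.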